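The trifluoromethyl member: `C[C:5](=[O:3])[C:6](C(F)(F)F)=[C:9]=[O:10].CS(=O)(=O)/[N:4]=[CH:2]/C>>CS(=O)(=O)[N:4]1[C:9](=[O:10])[C:6](C(F)(F)F)=[C:5](C)[O:3][C@@H:2]1C`

The difluoromethyl member: `C[C:5](=[O:3])[C:6](C(F)F)=[C:9]=[O:10].CS(=O)(=O)/[N:4]=[CH:2]/C>>CS(=O)(=O)[N:4]1[C:9](=[O:10])[C:6](C(F)F)=[C:5](C)[O:3][C@@H:2]1C`

The two reactions shown share their class: either one, taken from left to right as drawn, is a [4+2] cycloaddition of an alpha-oxoketene with an imine to a 2,3-dihydro-1,3-oxazin-4-one.

Same in both members: the imine, with a methanesulfonyl group on N4 and a methyl group on C2, and the whole set of bond changes, so I write those once. Left-hand side, each member: two separate molecules, that imine and an alpha-oxoketene. In the alpha-oxoketene, C5 carries a methyl group and is double-bonded to O3; C5 is joined to C6, C6 is double-bonded to C9, and C9 is double-bonded to O10. Right-hand side, each member: one molecule built on a six-membered ring. Going round that ring: N4, C9, C6, C5, O3, C2, back to N4.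

Two bonds are new on the right: O3-C2 and C9-N4. No bond is lost outright, as drawn. O3-C5, C6-C9 and C2-N4 each drop to a single bond, and C5-C6 rises to a double bond.

The one changed group: the trifluoromethyl member has three fluorines on that carbon, the difluoromethyl member two fluorines and a hydrogen. On both sides the group sits on C6, an atom whose bonds change, and next to C9, one end of the new bond C9-N4. On the right, that makes it a substituent on the ring carbon between C5 and C9.

Structures are not part of the comparison: reactants and products are those optimised at B3LYP-D3(BJ)/def2-SVP for both levels; neither the kind of energy nor the medium changes: each number is an electronic reaction energy in the gas phase; right-hand side less left-hand side, taken between the separate, relaxed molecules of the two sides: that is either member's reaction energy; two reaction energies within 1.0 kcal/mol of each other are too close to call; otherwise the more negative one is named as the lower.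

At B3LYP/def2-SVP the reaction energy of the trifluoromethyl member is -29.4 kcal/mol and that of the difluoromethyl member -31.7 kcal/mol, so that the difluoromethyl member lies 2.3 kcal/mol lower.

For the reaction energy at B3LYP-D3(BJ)/def2-SVP the calculation returns -39.0 kcal/mol for the trifluoromethyl member and -41.9 kcal/mol for the difluoromethyl member; the difference comes to 2.9 kcal/mol, and the lower value belongs to the difluoromethyl member.

On paper, the difluoromethyl member's reaction forwards and the trifluoromethyl member's backwards add up to an exchange, whose energy is the difluoromethyl member's reaction energy less the trifluoromethyl member's.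

The trifluoromethyl member's reaction energy shifts by -9.6 kcal/mol between B3LYP/def2-SVP and B3LYP-D3(BJ)/def2-SVP; the difluoromethyl member's shifts by -10.2 kcal/mol; the difference reads -2.3 kcal/mol at B3LYP/def2-SVP and -2.9 kcal/mol at B3LYP-D3(BJ)/def2-SVP and so changes by 0.6 kcal/mol.

The count for this class covers 40 pairs built from 35 reactions: the median shift of a reaction energy is 10.1 kcal/mol in size, the median change of a difference 0.6 kcal/mol; eight in ten differences change by 1.1 kcal/mol or less; for the 30 pairs that can be ranked at B3LYP/def2-SVP, the ranking at B3LYP-D3(BJ)/def2-SVP is the same in 27, reversed in none and too close to call in 3; that count includes this pair.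

If a further pair from the class is to be judged, the difference at B3LYP-D3(BJ)/def2-SVP can be put equal to the one at B3LYP/def2-SVP, a rule that is off by 1.1 kcal/mol or less eight times out of ten; in 27 of the 30 ranked pairs the lower member stays the same; one reaction energy alone shifts by 10.1 kcal/mol in the median, at least double the 0.6 kcal/mol of a difference; whether either level is right in itself, these counts do not say.

For this pair the rule is off by 0.6 kcal/mol, a miss within the 1.1 kcal/mol that covers eight pairs in ten; the difluoromethyl member stays the lower member, at B3LYP/def2-SVP and at B3LYP-D3(BJ)/def2-SVP.

How often such an estimate holds was counted on some computed cases of the class; for further cases it may hold less often.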